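`[Rh+2:2]<-1<-2<-3<-4(<-[c]5(C)[c-]4([c]1(C)[c]2(C)[c]53C)C)([O:4]C(=[O:1])C(C)(C)C)<-[n:3]1c(-c2[cH:6]cccn2)c(-c2ccc(S(C)(=O)=O)cc2)cc(Cl)c1`

Look first at what stays in place: the chloropyridine ring with N3 on Rh2, the phenyl ring with its methylsulfonyl group, and the tertiary butyl group on the carboxyl carbon appear on both sides of the step. Here is the step: `[Rh+2:2]<-1<-2<-3<-4(<-[c]5(C)[c-]4([c]1(C)[c]2(C)[c]53C)C)([O:4]C(=[O:1])C(C)(C)C)<-[n:3]1c(-c2[cH:6]cccn2)c(-c2ccc(S(C)(=O)=O)cc2)cc(Cl)c1>>[Rh+2:2]<-1<-2<-3<-45(<-[O:4]=C([OH:1])C(C)(C)C)(<-[n:3]6cc(Cl)cc(-c7ccc(cc7)S(C)(=O)=O)c6-c6[c:6]5cccn6)<-[c]5(C)[c]1([c]2(C)[c]4([c-]53C)C)C`. Read the labels as you go: C6 carries H6 on the second pyridine ring, O4 is the pivalate oxygen on the metal, and O1 is the pivalate oxygen off it. What sits on the metal? At the start Rh2 holds pentamethylcyclopentadienyl and pivalate. At the start C6 is within reach of Rh2, a contact that is not drawn. What happens to these atoms? In the drawing Rh2-C6 and H6-O1 form while C6-H6 breaks. As drawn, the step is a metalation of an aromatic carbon by rhodium, with the proton passed to a bound carboxylate. The system is a cation with one charge, taken without a counterion. The source of both energies and geometries is a neural network potential named OrbMol v2.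

With the structures, the kind of step and a remark on the starting form before it, and no number, the forecaster took Rh2 for a cationic, electron-poor centre, capped by the bulky ring and held by the pyridine nitrogen, with the pivalate on one oxygen and O1 free to reach H6. The forecaster reasoned that C6 already touching the metal left the reactant pre-organised and its carbon-hydrogen bond polarised, with much of the usual cost of bringing that bond to the metal already paid, and looked for a modest barrier. The pivalate, a fairly strong base, seemed to help, and the electron-poor pyridyl ring, with its nitrogen next to the biaryl junction, seemed to make H6 more acidic. Against that, the forecaster set the sulfonyl-bearing aryl group beside the biaryl link, which crowded the coplanar arrangement the new metallacycle needed and competed with the bulky ring on the metal. For the transition state the forecaster pictured a concerted transfer, with H6 shared between C6 and O1, C6-H6 stretched and the metal-carbon bond nearly formed. The second minimum, the forecaster judged, gained a strong metal-aryl bond and kept pivalic acid on the metal through its carbonyl oxygen, yet lost the stronger ionic hold of the carboxylate and paid strain in the crowded metallacycle, leaving the gas-phase cation about thermoneutral, perhaps slightly uphill.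

Now turn to the calculation and follow the atoms pair by pair. What becomes of the contact at the metal? At the transition state Rh2-C6 reads 2.23 Å; it is 2.63 Å in the first minimum and 2.03 Å in the second minimum. The guess of 2.21 Å for Rh2-C6 in the transition state turned out 0.02 Å too short. And the bond that breaks? In the first minimum C6-H6 is 1.09 Å, at the saddle point 1.34 Å. The guess for C6-H6 in the transition structure, 1.35 Å, turned out 0.01 Å too long. Where does the hydrogen go? H6-O1 passes from 1.31 Å at the transition state to 0.98 Å in the second minimum. The angle C6-H6-O1 measures 165° at the saddle. What do the other atoms on the metal do? Rh2-O4 comes to 2.09 Å at the transition state, against 2.05 Å in the first minimum and 2.17 Å in the second minimum. Rh2-N3 is 2.11 Å in the first minimum, 2.10 Å at the saddle point and 2.10 Å in the second minimum. At the saddle point the angle N3-Rh2-C6 is 77°, in the second minimum 78°. The angle O4-Rh2-C6 measures 101° at the transition state.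

Then come the energies. OrbMol v2 approximates ωB97M-V/def2-TZVPD, and a small network trained at this level on similar steps corrected the electronic energies. Zero-point energy is not part of the electronic energies, and a hydrogen moves in this step. Numbers mean gas-phase electronic energy, measured from the starting minimum. You face a climb of 7.5 kcal/mol to the saddle point. The barrier is that of one initial conformer. The barrier starts from the form with one free carboxylate arm, not from the chelate. For the barrier the guess was 11.0 kcal/mol, 3.5 kcal/mol too high. Where does the step end? The second minimum sits 6.8 kcal/mol below the first. That second minimum then asks 14.3 kcal/mol for the reverse step. The guess of 1.0 kcal/mol for the end minus the start ended up 7.8 kcal/mol too high. Just this step of the cycle was calculated.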